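For the step `CC(C)OC/[CH:9]=[O+:1]/[BH3-:3]>>CC(C)OC[CH2:9][O:1][BH2:3]`, which bonds are made and broken, what stands at the reacting atoms, and what does the barrier come to in two kinds of calculation, for this step and for a next one of its class?

The bond to be made is H3-C9, the bond to be broken is B3-H3, and C9-O1 drops to a single bond. As drawn, from left to right, this step is a hydride shift from boron to carbon in the Lewis adduct of a borane and a carbonyl compound.

The reactant is `[BH3-:3]/[O+:1]=[CH:9]/COC(C)C`, a single molecule in which the boron atom B3 is attached to the oxygen O1 of an aldehyde group. B3 bears three hydrogens, of which H3 is the one that shifts, and it carries the formal negative charge of the drawing. O1 is doubly bonded to C9 and carries the formal positive charge. C9 bears one hydrogen and a methylene group. That methylene group is attached to an ether oxygen, which in turn bears an isopropyl group. No bond of this side chain changes. The atoms H3, B3, O1 and C9 form a chain in that order, with H3 at one end and C9 at the other. B3-O1 is drawn as a single bond on both sides of the arrow.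

The product, `[BH2:3][O:1][CH2:9]COC(C)C`, has the new H3-C9 bond: C9 bears two hydrogens beside its methylene group, O1 stands singly bonded between C9 and B3, B3 bears two hydrogens, and every atom is formally neutral.

Gas phase, electronic energies, barriers from the reactant at its lowest located minimum; the geometries come from B3LYP-D3(BJ)/def2-SVP. This step's barrier reads 14.7 kcal/mol at B3LYP-D3(BJ)/def2-SVP and 13.1 kcal/mol at ωB97M-V/def2-TZVP, a move by -1.6 kcal/mol. Its class, 120 steps computed alike, has a median of -1.8 kcal/mol for that change, with eight of ten from -2.6 kcal/mol to -0.8 kcal/mol: this step lies inside that span. A next step of this class computed alike: its barrier at B3LYP-D3(BJ)/def2-SVP plus the class's median, give or take 1.0 kcal/mol, is what to expect at ωB97M-V/def2-TZVP: it held in eight of ten or more of these steps. This step's own sum, 12.9 kcal/mol, misses its barrier at ωB97M-V/def2-TZVP by 0.2 kcal/mol: within the allowance; taken as it is, the barrier at B3LYP-D3(BJ)/def2-SVP misses that at ωB97M-V/def2-TZVP by 1.6 kcal/mol; this step is one of the 120 steps counted.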